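Bonds to break in `CC(=O)[C:4]1=[C:3](C)[C:6](=O)[C:7](=[O:8])[O:5]1>>CC(=O)[C:4]([C:3](C)=[C:6]=O)=[O:5].[C-:7]#[O+:8]`: O5-C7 and C7-C6, two of them, both at C7, and the list of bonds that form is empty.

Start with the reactant as drawn, `CC(=O)[C:4]1=[C:3](C)[C:6](=O)[C:7](=[O:8])[O:5]1`. It has a five-membered ring: O5, C4, C3, C6, C7, closing back on O5. C4 carries the acetyl group and is double-bonded to C3, which carries the methyl group. C6 is a ring ketone carbon with its own oxygen outside the ring. C7 carries O8 as a carbonyl and is singly bonded to O5, so C7 is the carbonyl carbon of a cyclic ester.

Now walk round C7. It has three neighbours, O5, C6 and O8, and the two breaks take away both ring neighbours. That leaves C7 with O8 alone, and this pair is the small product `[C-:7]#[O+:8]`, carbon monoxide, drawn with a negative carbon and a positive oxygen. C7-O8 is a double bond in the ring and a triple bond in the small product.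

The remaining ring atoms, O5, C4, C3 and C6, stay connected as an open chain, and its bonds have to be redrawn. O5-C4 rises to a double bond, so O5 is a ketone oxygen on C4. C3-C4 drops to a single bond. C6-C3 rises to a double bond. C6 keeps the double bond to its oxygen, so C6 is a ketene carbon, flanked by C3 and that oxygen. The open product `CC(=O)[C:4](=[O:5])[C:3](C)=[C:6]=O` has the ketene at C3 and C6 and, on C4, a ketone next to the acetyl carbonyl: two neighbouring carbonyl groups. The tally is two bonds broken and four changing order, and the methyl and acetyl groups stay as they are drawn. How high is the saddle point on the way from the ring to the two products?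

Energies are electronic, at B3LYP-D3(BJ)/def2-SVP; the barrier is counted from the minimum at the reactant end of the path; each number in a solvent rests on single points at the gas-phase geometries and is set against the gas phase; 0.5 kcal/mol or less counts as about the same.

In the calculation, this step has a barrier of 32.8 kcal/mol in the gas phase.

The conductor-like model raises the barrier by 3.3 kcal/mol in acetonitrile and raises it by 1.8 kcal/mol in toluene.

SMD raises the barrier by 4.7 kcal/mol in acetonitrile and raises it by 3.0 kcal/mol in toluene.

The two continuum models part most for acetonitrile: SMD gives a barrier 1.4 kcal/mol higher than the conductor-like model.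

By charge is meant the IAO charge.

The labelled atoms are the ring atoms O5, C4, C3, C6 and C7 and the carbonyl oxygen O8 on C7, and the bonds that change at them are O5-C7, C7-C6, O5-C4, C7-O8, C6-C3 and C3-C4.

At the transition state the labelled atoms bear 0.11 e more charge, signs aside, than at the reactant end of the path.

In every 100 steps computed alike whose labelled atoms bear over 0.10 e more charge, signs aside, at the transition state, acetonitrile in the conductor-like model lowers the barrier in 64, raises it in 16 and leaves it about the same in 20: this step belongs to the 16 with the higher barrier; in SMD acetonitrile raises this step's barrier.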